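`CC[C:1]#[N+:5][CH2-:3].FC(F)(F)[C:2]1=[CH:7]CCC1`

Two bonds to make: C1-C7 and C3-C2. Nothing has to break. I write the step down: `CC[C:1]#[N+:5][CH2-:3].FC(F)(F)[C:2]1=[CH:7]CCC1>>CC[C:1]1=[N:5][CH2:3][C@@:2]2(C(F)(F)F)CCC[C@@H:7]12`.

I read the molecule that holds N5 now. C1 carries the ethyl group. N5 stands between C1 and C3. N5 is drawn positive and C3 is drawn negative. C3 is a methylene end. Next I read the ring molecule. It is a five-membered carbon ring with one double bond. That double bond is C7-C2. C2 carries the trifluoromethyl group. C7 carries one hydrogen.

Now I pair the atoms. C1 goes to C7. C3 goes to C2. So the carbon with the ethyl group ends up joined to the ring carbon with the hydrogen. The methylene carbon ends up joined to the ring carbon with the trifluoromethyl group. C7-C2 drops to a single bond, and C1-N5 drops from a triple to a double bond. The new ring runs C1, N5, C3, C2, C7 and back to C1. The drawn product holds two five-membered rings that share one bond, and that shared bond is C7-C2. The ethyl group stays on C1. The trifluoromethyl group stays on C2.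

The step drawn here, read from left to right, is a 1,3-dipolar cycloaddition of a nitrile ylide to an alkene.

That settles the map. What is open I take one question at a time, walking from the reactant end. I fix my terms: unless the sentence names something else, read every energy as electronic energy at B3LYP-D3(BJ)/def2-SVP in the gas phase and every barrier as measured from the complex of the two partners. I fix one thing besides: the bond orders are of Wiberg's kind, in the IAO basis.

I watch C1-C7 and C3-C2 on the way: at 26% of the stretch of the path in which the bonds change, the electronic energy at B3LYP-D3(BJ)/def2-SVP in the gas phase is 6.3 kcal/mol above the complex of the two partners, with C1-C7 at 2.54 Å (bond order 0.14), C3-C2 at 2.81 Å (0.09).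

Where does the transition state lie? The transition state comes at 39% of the stretch of the path in which the bonds change.

How high does the climb go? The calculation finds a 7.0 kcal/mol barrier in electronic energy above the complex of the two partners at B3LYP-D3(BJ)/def2-SVP in the gas phase. Beside it stands an 8.2 kcal/mol barrier in electronic energy above the complex of the two partners at ωB97M-V/def2-TZVP//B3LYP-D3(BJ)/def2-SVP in the gas phase.

How far have the two forming bonds come at the transition state? At the transition state the two forming bonds stand, on average, at 21% of their change in bond order; under 40% counts as early and over 60% as late, so it is early; the per cent of the stretch measures something else, the place on the way.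

Do C1-C7 and C3-C2 change together, or one after the other? Along the path C1-C7 and C3-C2 change together. The path has a single stage.

I go on toward the product side and read C1-C7 and C3-C2 again: at 100% of the stretch of the path in which the bonds change, the electronic energy at B3LYP-D3(BJ)/def2-SVP in the gas phase is 49.9 kcal/mol below the complex of the two partners, with C1-C7 at 1.68 Å (bond order 0.93), C3-C2 at 1.68 Å (0.91). At 100% of that stretch the path is not yet at its end: the energy there lies 17.6 kcal/mol above the minimum at the product end of the path. The calculation gives a reaction energy that comes to -67.5 kcal/mol in electronic energy between the minima at the two ends of the path at B3LYP-D3(BJ)/def2-SVP in the gas phase. B3LYP-D3(BJ)/def2-SVP puts this step's reaction energy too high: on the same geometries ωB97M-V/def2-TZVP gives -76.4 kcal/mol.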